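Look at `O=[C:6]1NC[CH2:3][O:7]1>>O=[CH:6]NC[CH:3]=[O:7]`: which bonds have to be made and broken? C6-H3 forms, C3-H3 breaks and C6-O7 breaks. The steps classed with this one are steps that start from one molecule, taken from two public data sets and computed anew; they share one pattern of bonds with it: a carbon-hydrogen bond forms, a carbon-hydrogen bond breaks, a carbon-oxygen bond breaks and a carbon-oxygen single bond becomes a double bond. For the class it counts which bonds change and which of them share an atom, nothing else in the molecule; no member has more than 9 non-hydrogen atoms.

What is the molecule on the left? It is a cyclic carbamate, a five-membered ring with C6, the nitrogen, a methylene carbon, C3 and O7 in turn, and O7 bonded back to C6. What sits on C6? You find a carbonyl oxygen outside the ring, the ring nitrogen with its one hydrogen, and O7; C6 carries no hydrogen of its own. And on C3? It is a second methylene carbon, bearing H3, one further hydrogen, O7 and the neighbouring methylene carbon. Where does H3 end up? On C6, the carbon on the other side of O7 from C3. C3-O7 rises to a double bond. At the saddle point, C3, H3, C6 and O7 form a ring of four atoms. And the molecule on the right? The five-membered ring is gone: you now have an open chain in which the nitrogen carries a formyl group, with C6 bearing the former H3 and its carbonyl oxygen, and its methylene carbon carries an aldehyde group at C3, where O7 is now the carbonyl oxygen beside one hydrogen.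

Measured from the minimum at the reactant end of the path, the two barriers share one level, B3LYP-D3(BJ)/def2-SVP, which also gave geometries and harmonic frequencies; the gas counts as ideal, 1 atm, 298.15 K; in this class one molecule passes through the saddle point. Three terms lead from the electronic barrier to the free energy of activation: zero-point energy, thermal enthalpy, and minus the temperature times the entropy, each as a change. This step's barrier: 90.1 kcal/mol in electronic energy, 84.8 kcal/mol in free energy; the correction is -5.3 kcal/mol. A lone molecule gives up neither its translation nor much of its rotation on the way up, so the entropy term stays small: -0.4 kcal/mol. The class is counted over 63 steps: their median correction is -4.1 kcal/mol, and four in five of them fall between -5.7 kcal/mol and -2.8 kcal/mol; the step told here lies inside that range. On a further step of the class take 4.1 kcal/mol off the electronic barrier and keep a margin of 1.6 kcal/mol: that held in at least four of five counted steps. For this step the median correction gives 86.0 kcal/mol, the computed barrier 84.8 kcal/mol: a gap of 1.2 kcal/mol, inside the margin.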